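Start with the drawing, `F/[CH:3]=[CH:7]/[CH:8]=[CH2:1].C/[CH:9]=[CH:6]/C=O>>C[C@@H:9]1[CH2:1][CH:8]=[CH:7][C@H:3](F)[C@H:6]1C=O`, and read off which groups sit on the reacting atoms. A fluorine sits on C3, and C1 at the other end of that chain is a methylene end. In the partner, C6 bears the formyl group and C9 bears a methyl group. What must change? C1-C9 and C3-C6 form, C8-C7 rises to a double bond while C1-C8, C3-C7 and C6-C9 drop to single bonds, and a ring of six atoms closes. The step drawn here, read from left to right, is a Diels-Alder reaction. The transition state here is exo, with the formyl group s-cis to the C6-C9 double bond.

How high should the barrier be? The forecaster reasoned that the formyl group would activate its alkene. It reasoned that the fluorine would make the end at C3 less nucleophilic. The fluorine on a reacting end was thought to push the barrier up. And the energy of the whole step? The forecaster reasoned that trading two pi bonds for two sigma bonds should be strongly exothermic in electronic energy. It expected the substituents to trim that gain and the formyl group to give up some conjugation.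

Now to the calculation. What follows is electronic energy at ωB97M-V/def2-TZVP on geometries from B3LYP-D3(BJ)/def2-SVP in the gas phase, with each barrier counted from the separated molecules, wherever nothing else is named. For this saddle point the calculation finds an 18.9 kcal/mol barrier at ωB97M-V/def2-TZVP//B3LYP-D3(BJ)/def2-SVP in the gas phase, in electronic energy, above the separated molecules. The blind forecast of 22.0 kcal/mol for the barrier in electronic energy above the separated molecules at ωB97M-V/def2-TZVP//B3LYP-D3(BJ)/def2-SVP in the gas phase lies 3.1 kcal/mol over the calculated value.

How does the number move as you go from one kind of energy to the next? Next comes a 21.0 kcal/mol barrier at ωB97M-V/def2-TZVP//B3LYP-D3(BJ)/def2-SVP in the gas phase, in electronic energy with zero-point energy, above the separated molecules. After that stands a 20.0 kcal/mol barrier at ωB97M-V/def2-TZVP//B3LYP-D3(BJ)/def2-SVP in the gas phase, in enthalpy, above the separated molecules.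

The free energy of activation is the difference in Gibbs energy between the transition state and its starting point, the quantity that enters the rate of a step. The harmonic treatment yields a 34.3 kcal/mol barrier at ωB97M-V/def2-TZVP//B3LYP-D3(BJ)/def2-SVP in the gas phase, in free energy (harmonic, 1 atm), above the separated molecules. The low modes after Grimme yield a 34.6 kcal/mol barrier at ωB97M-V/def2-TZVP//B3LYP-D3(BJ)/def2-SVP in the gas phase, in free energy (low modes after Grimme, 1 atm), above the separated molecules. What does the standard state do? The other standard state yields a 32.4 kcal/mol barrier at ωB97M-V/def2-TZVP//B3LYP-D3(BJ)/def2-SVP in the gas phase, in free energy (harmonic, 1 M), above the separated molecules and a 32.7 kcal/mol barrier at ωB97M-V/def2-TZVP//B3LYP-D3(BJ)/def2-SVP in the gas phase, in free energy (low modes after Grimme, 1 M), above the separated molecules.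

From where do you count, though? Everything so far starts at the separated molecules. The two partners also form a complex, a minimum at the reactant end of the path. From that zero the calculation shows a 19.1 kcal/mol barrier at ωB97M-V/def2-TZVP//B3LYP-D3(BJ)/def2-SVP in the gas phase, in electronic energy, above the complex of the two partners. The same zero brings a 22.6 kcal/mol barrier at ωB97M-V/def2-TZVP//B3LYP-D3(BJ)/def2-SVP in the gas phase, in free energy (low modes after Grimme, 1 atm), above the complex of the two partners.

Where does the step lead? The path ends with a -38.2 kcal/mol reaction energy at ωB97M-V/def2-TZVP//B3LYP-D3(BJ)/def2-SVP in the gas phase, in electronic energy, between the minima at the two ends of the path. The two sides show a -42.5 kcal/mol reaction energy at ωB97M-V/def2-TZVP//B3LYP-D3(BJ)/def2-SVP in the gas phase, in electronic energy, between the separate, relaxed molecules of the two sides. The blind forecast of -40.0 kcal/mol for the reaction energy in electronic energy between the separate, relaxed molecules of the two sides at ωB97M-V/def2-TZVP//B3LYP-D3(BJ)/def2-SVP in the gas phase lies 2.5 kcal/mol over the calculated value.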